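`CC(=O)[N-:6][N+:5](C)=[CH2:2].CO[CH:1]=[CH2:4]>>CO[C@H:1]1[N:6](C(C)=O)[N:5](C)[CH2:2][CH2:4]1`

`CC(=O)[N-:6][N+:5](C)=[CH2:2].NC(=O)[CH:1]=[CH2:4]>>CC(=O)[N:6]1[N:5](C)[CH2:2][CH2:4][C@H:1]1C(N)=O`

The two reactions shown share their class: either one, taken from left to right as drawn, is a 1,3-dipolar cycloaddition of an azomethine imine to an alkene.

The methoxy member and the carbamoyl member both have the same azomethine imine on the left-hand side. In it, N5 carries a methyl group and a positive formal charge and is doubly bonded to the methylene carbon C2, while N6 carries an acetyl group and a negative formal charge. The second molecule on the left-hand side of each reaction is an alkene, with C4 as its methylene end and C1 as the carbon that bears a substituent. The right-hand side of each reaction is a single molecule, a saturated five-membered ring with two adjacent nitrogen atoms and no formal charges. The ring runs through C1, N6, N5, C2 and C4. C2-C4 and N6-C1 are the new bonds, and they are absent from the left-hand side. C2-N5 drops to a single bond, and C4-C1 drops to a single bond. The one group that is changed stands on C1: a methoxy group, bound through its oxygen, in the methoxy member, and a carbamoyl group, bound through its carbonyl carbon, in the carbamoyl member. On the left-hand side, this group sits on an alkene carbon, C1. On the right-hand side, it sits on the same atom, now a ring carbon bonded to N6 and C4.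

Only the kind of energy changes; level and medium stay B3LYP-D3(BJ)/def2-SVP and the gas phase; two reaction energies within 1.0 kcal/mol of each other are too close to call; otherwise the more negative one is named as the lower; the same structures, optimised at B3LYP-D3(BJ)/def2-SVP, are used for both kinds of energy, and the harmonic frequencies come from that level; right-hand side less left-hand side, taken between the separate, relaxed molecules of the two sides: that is either member's reaction energy; zero-point correction means adding, for each molecule, the energy that its harmonic vibrations keep at absolute zero.

The methoxy member's reaction energy in electronic energy amounts to -49.2 kcal/mol, the carbamoyl member's to -55.3 kcal/mol, so that the carbamoyl member lies 6.1 kcal/mol lower.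

In the zero-point-corrected energy the methoxy member shows a reaction energy of -44.8 kcal/mol, the carbamoyl member one of -49.9 kcal/mol; the difference comes to 5.1 kcal/mol, and the lower value belongs to the carbamoyl member.

The difference, the carbamoyl member's reaction energy less the methoxy member's, is what a formal exchange would cost or give: the carbamoyl member's reaction forwards together with the methoxy member's backwards.

The step from electronic energy to the zero-point-corrected energy changes the reaction energy of the methoxy member by +4.4 kcal/mol and that of the carbamoyl member by +5.4 kcal/mol; with its sign, the difference is -6.1 kcal/mol before and -5.1 kcal/mol after the change, 1.0 kcal/mol apart.

For 288 counted pairs from 303 reactions of the class, the median sizes are 4.9 kcal/mol for the shift of a reaction energy and 0.2 kcal/mol for the change of a difference; in eight pairs out of ten the change stays at 0.5 kcal/mol or less; for the 200 pairs that can be ranked in electronic energy, the ranking in the zero-point-corrected energy is the same in 184, reversed in none and too close to call in 16; this pair is one of the pairs counted for the class.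

If a further pair from the class is to be judged, the difference in the zero-point-corrected energy can be put equal to the one in electronic energy, a rule that is off by 0.5 kcal/mol or less eight times out of ten; the lower member stays the lower in 184 of 200 pairs that can be ranked; for a single reaction energy the median shift is 4.9 kcal/mol: at least twice a difference's 0.2 kcal/mol; agreement between the two settings is counted; the accuracy of the harmonic treatment is a separate matter.

Carried over unchanged, this pair's difference would be off by 1.0 kcal/mol, outside the 0.5 kcal/mol allowed; the carbamoyl member stays the lower member, in electronic energy and in the zero-point-corrected energy.

How often such an estimate holds was counted on some computed cases of the class; for further cases it may hold less often.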